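`C=C[O-:1].C=CCN1C(=O)[CH:6]=[CH:9][C:2]1=O`

Let us start with what is on the board. The small partner is a vinyl group carrying O1, and O1 bears the negative formal charge. The other partner is a five-membered ring in which a nitrogen sits between two carbonyl groups, and that nitrogen carries an allyl group. Inside the ring, C6 and C9 are joined by a double bond, and each of them bears one hydrogen. C2 is a carbonyl carbon bonded to C9, and C6 is bonded to the other carbonyl carbon. Written out with its labels, the step is `C=C[O-:1].C=CCN1C(=O)[CH:6]=[CH:9][C:2]1=O>>C=CCN1C(=O)[C@@H:6]([O:1]C=C)[CH:9]=[C:2]1[O-]`. As drawn, from left to right, this step is a conjugate addition to an unsaturated carbonyl compound.

Now we read the drawing from left to right. O1-C6 forms as a new bond. C6-C9 drops to a single bond, C9-C2 rises to a double bond, and the bond from C2 to its oxygen drops to a single bond. On the right, the negative charge stands on the oxygen attached to C2, and the vinyl group is attached to C6 through O1. C6 keeps its hydrogen and gains O1 as a neighbour, and C9 keeps its hydrogen as well. The allyl group and the second carbonyl group stand alike on both sides of the arrow.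

We need two conventions on the board for what comes next. Barriers are counted from the complex of the two partners; the geometries were optimised in that medium too; unless something else is named they are given in electronic energy, in a conductor-like polarizable continuum model of dimethyl sulfoxide, at B3LYP-D3(BJ)/ma-def2-SVP (with p functions on hydrogen). Also, by bond order is meant the Wiberg bond order in the IAO basis, by charge the IAO charge.

Let us walk along the path from the reactant end, keeping our eyes on O1 and C6. 2% into the stretch of the path in which the bonds change, the electronic energy at B3LYP-D3(BJ)/ma-def2-SVP (with p functions on hydrogen) in a conductor-like polarizable continuum model of dimethyl sulfoxide stands at 1.3 kcal/mol above the complex of the two partners; O1-C6 is 2.47 Å long (bond order 0.10).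

Where does the transition state lie? The transition state comes at 61% of the stretch of the path in which the bonds change. Judged by how far the bond changes have come, the transition state is central. The path has a single stage.

At which point of the stretch is O1-C6 half changed? O1-C6 is half changed at 59% of the stretch of the path in which the bonds change.

How high is the barrier? The climb comes out as a 6.1 kcal/mol barrier in electronic energy above the complex of the two partners at B3LYP-D3(BJ)/ma-def2-SVP (with p functions on hydrogen) in a conductor-like polarizable continuum model of dimethyl sulfoxide. Beside it stands a 5.5 kcal/mol barrier in electronic energy above the complex of the two partners at ωB97M-V/def2-TZVP//B3LYP-D3(BJ)/ma-def2-SVP (with p functions on hydrogen) in a conductor-like polarizable continuum model of dimethyl sulfoxide.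

And what does O1-C6 look like at the transition state? 61% into the stretch of the path in which the bonds change, the electronic energy at B3LYP-D3(BJ)/ma-def2-SVP (with p functions on hydrogen) in a conductor-like polarizable continuum model of dimethyl sulfoxide stands at 6.1 kcal/mol above the complex of the two partners; O1-C6 is 1.82 Å long (bond order 0.48).

At 61% of that stretch the path is not yet at its end: the energy there lies 4.6 kcal/mol above the minimum at the product end of the path. For the step as drawn, the calculation has a 1.5 kcal/mol reaction energy in electronic energy between the minima at the two ends of the path at B3LYP-D3(BJ)/ma-def2-SVP (with p functions on hydrogen) in a conductor-like polarizable continuum model of dimethyl sulfoxide.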